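Notes to self, starting at the reactant end, where the two molecules are still separate and nothing has been made. One partner is `[CH:6]#[N+:3][NH-:8]`: three heavy atoms in a row, C6 bonded to N3, N3 bonded to N8, with a formal positive charge on N3 and a formal negative charge on N8. The other partner is `C[C:4](C=O)=[CH2:5]`: a carbon-carbon double bond between C4 and C5, where C5 is the methylene end and C4 carries both a methyl group and the aldehyde group. The product is `C[C@@:4]1(C=O)[NH:8][N:3]=[CH:6][CH2:5]1`, a ring of five atoms as drawn.

Reading the drawings against each other gives the list of changes. C6-C5 forms and N8-C4 forms, so the two ends of the three-atom partner each pick up one alkene carbon. C5-C4 drops to a single bond. C6-N3, drawn triple at the start, is a double bond in the product. C4 ends up carrying four different groups, which is where the stereo mark in the product comes from. The aldehyde group and the methyl group ride along unchanged. At the transition state the reacting atoms C6, N3, N8, C4 and C5 form a ring of five atoms, and the aldehyde carbonyl group is s-trans to the reacting C5-C4 double bond.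

Questions I want answered while walking the path. Where along the bond changes does the top of the hill sit? How long are the two new bonds there? Do the two new bonds close together, or one after the other? How high is the hill?

Conventions once, then I can stop thinking about them. For the energies, barriers are counted from the complex of the two partners; unless something else is named they are given in electronic energy, in the gas phase, at B3LYP-D3(BJ)/def2-SVP. For the bonding measures, by bond order is meant the Wiberg bond order in the IAO basis, by charge the IAO charge.

Now to the top of the hill, with an eye on the two gaps between the partners, carbon to carbon and nitrogen to carbon. The calculation finds that at 29% of the stretch of the path in which the bonds change the electronic energy at B3LYP-D3(BJ)/def2-SVP in the gas phase is 8.9 kcal/mol above the complex of the two partners, with C6-C5 at 2.25 Å (bond order 0.29), N8-C4 at 2.56 Å (0.14).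

That point gives the height of the climb. The path's own level yields a barrier of 8.9 kcal/mol in electronic energy above the complex of the two partners at B3LYP-D3(BJ)/def2-SVP in the gas phase. A single-point energy on the same geometry gives a barrier of 10.2 kcal/mol in electronic energy above the complex of the two partners at ωB97M-V/def2-TZVP//B3LYP-D3(BJ)/def2-SVP in the gas phase.

Next the sequence question, which needs the whole path and not one point of it. As for the two new bonds, along the path C6-C5 changes before N8-C4.

Last stop is the product end. What to look at there: whether both ring-closing contacts have reached the lengths of ordinary single bonds, and where the energy stands relative to the starting complex. In the computed path, at 98% of the stretch of the path in which the bonds change the electronic energy at B3LYP-D3(BJ)/def2-SVP in the gas phase is 40.8 kcal/mol below the complex of the two partners, with C6-C5 at 1.52 Å (bond order 1.00), N8-C4 at 1.67 Å (0.84).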